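All the forecaster could go on was the drawing: the two structures, the bonds that change, the level and the medium. No number from the calculation was in view, so how high the climb would be, and how the transition state would look, had to be reasoned out.

Here is the drawing: `C[Si](C)(C)C/[CH:4]=[CH:6]/[CH2:1][Se@@:2](C)=[O:9]>>C[Si](C)(C)C[C@H:4]([O:9][Se:2]C)[CH:6]=[CH2:1]`.

As drawn, from left to right, this step is a [2,3]-sigmatropic rearrangement of an allylic sulfoxide or selenoxide (the Mislow-Evans type).

Read it the way you would read any scheme at the bench. On the left, C1 is a methylene carbon bonded to selenium, and Se2 also carries a methyl group and the oxygen O9. C1 is joined to C6, and C6 is double-bonded to C4. C4 carries a methylene group, and that methylene carries the trimethylsilyl group. On the right, O9 links C4 to selenium, which keeps its methyl group, and C6 and C1 make up a vinyl group on C4. C4-O9 forms and C1-Se2 breaks. Along the way C6-C1 rises to a double bond, C4-C6 drops to a single bond, and Se2-O9 drops to a single bond. At the transition state the reacting atoms form a ring of five atoms: C1, Se2, O9, C4 and C6.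

The forecaster reasoned that six electrons would shift around this ring with no intermediate on the way. It reasoned that the new carbon-oxygen single bond should carry the step clearly downhill. The forecaster argued that selenium would hold its oxygen loosely and would ease the breaking of its bond to carbon. The forecaster guessed a figure for the barrier from those points. The silicon group should matter only in a secondary way. The forecaster reasoned that the carbon-silicon bond could help with any positive charge building at C4, and that this would let C1-Se2 stretch ahead of C4-O9. It expected C1-Se2 to be clearly stretched at the transition state and C4-O9 to be still long. The forecaster pictured an early transition state that would look like the reactant more than the product.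

Now the climb itself. Unless something else is named, barriers are counted from the minimum at the reactant end of the path and given in free energy (low modes after Grimme, 1 atm), in the gas phase, at ωB97M-V/def2-TZVP//B3LYP-D3(BJ)/def2-SVP. The calculation gives a 16.6 kcal/mol barrier in free energy (low modes after Grimme, 1 atm) above the minimum at the reactant end of the path at ωB97M-V/def2-TZVP//B3LYP-D3(BJ)/def2-SVP in the gas phase. The blind forecast of 14.0 kcal/mol for the barrier in free energy (low modes after Grimme, 1 atm) above the minimum at the reactant end of the path at ωB97M-V/def2-TZVP//B3LYP-D3(BJ)/def2-SVP in the gas phase lies 2.6 kcal/mol under the calculated value. The step as a whole comes with a -12.6 kcal/mol reaction energy in free energy (low modes after Grimme, 1 atm) between the minima at the two ends of the path at ωB97M-V/def2-TZVP//B3LYP-D3(BJ)/def2-SVP in the gas phase.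

What do the two drawn bonds look like at the top? Start with the one that breaks. The optimised structure has C1-Se2 measuring 2.05 Å at the reactant end of the path. Then comes C1-Se2 measuring 2.59 Å at the transition state. The forecast of 2.40 Å for C1-Se2 is 0.19 Å shorter than the calculated value.

On the oxygen side, the computed geometry has C4-O9 measuring 2.11 Å. The forecast of 2.15 Å for C4-O9 is 0.04 Å longer than the calculated value and counts as a hit. That bond finishes with C4-O9 measuring 1.44 Å at the product end of the path.

Distances are only part of what a chemist wants to see, so the bonds and atoms get a count of their own. For that count, bond orders are Wiberg bond orders in the IAO basis and charges are IAO charges, at B3LYP-D3(BJ)/def2-SVP. The two drawn changes show a bond order of 0.33 for C4-O9 at the transition state and a bond order of 0.35 for C1-Se2. The double bond on its way across the allyl unit shows a bond order of 1.50 for C6-C1 and a bond order of 1.40 for C4-C6. The bond from selenium to oxygen has a bond order of 1.12 for Se2-O9.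

And the atoms of the ring? The selenium centre carries a charge of 1.05 e on Se2 at the reactant end of the path and then a charge of 0.69 e on Se2 at the transition state. The oxygen carries a charge of -0.87 e on O9 at the reactant end of the path and then a charge of -0.74 e on O9 at the transition state. The methylene end carries a charge of -0.38 e on C1 at the reactant end of the path and then a charge of -0.28 e on C1 at the transition state.

That leaves the shape of the whole event. Along the path the bonds change in one stage. C4-O9 has made 33% of its change in bond order at the transition state, and C1-Se2 has made 55% of its change in bond order. C1-Se2 is further along than C4-O9 at the transition state. The two forming and breaking bonds have made 44% of their change in bond order on average at the transition state. Turning to the look of the transition state, the blind forecast that the transition state would be early does not hold: the saddle point is central.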